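As drawn, the reacting end carbon of the ketene `CC(C)[C:2](C)=[C:3]=O`, C2, carries a methyl group and an isopropyl group, and the branching carbon of the isopropyl group is bonded directly to it. C2 is doubly bonded to C3, the central carbon of the ketene. C3 has no substituent of its own: its only other partner is the ketene's oxygen, to which it is also doubly bonded. The second molecule is acetaldehyde, `C[CH:1]=[O:7]`. Its carbonyl carbon, C1, bears one methyl group and one hydrogen, and its carbonyl oxygen is O7. C2 therefore carries two carbon groups and no hydrogen, whereas C1 carries one carbon group and one hydrogen.

The whole change is written `CC(C)[C:2](C)=[C:3]=O.C[CH:1]=[O:7]>>CC(C)[C@@:2]1(C)[C:3](=O)[O:7][C@H:1]1C`. In this step C2-C1 forms between the end carbon of the ketene and the carbonyl carbon of the aldehyde, and C3-O7 forms between the central carbon of the ketene and the oxygen of the aldehyde. In the same step C2-C3 drops to a single bond and C1-O7 drops to a single bond. Every atom of the two molecules is retained in the one product.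

That product, `CC(C)[C@@:2]1(C)[C:3](=O)[O:7][C@H:1]1C`, is a beta-lactone, with a four-membered ring of three carbons and one oxygen. Each group stays on the atom that brought it. C2 is now a ring carbon with four carbon neighbours, among them its methyl and isopropyl groups. C3 is the carbonyl carbon of the lactone and retains the former ketene oxygen outside the ring. O7 is the ring oxygen. C1 is a ring carbon that still bears its methyl group and its hydrogen. C2 and C1 are both stereocentres in the product as drawn.

A card of this reaction's class is counted over 32 reactions that we have computed ourselves, each with a path that joins its two ends; each is, as drawn, a [2+2] cycloaddition of a ketene with a carbonyl compound to a beta-lactone; all of them pair a disubstituted ketene with an aliphatic aldehyde, and vary in the second group, beside methyl, on the ketene's end carbon and in the group on the aldehyde's carbonyl carbon. A barrier counts from the separated molecules; all energies are electronic, at ωB97M-V/def2-TZVP//B3LYP-D3(BJ)/def2-SVP in the gas phase. The card's barriers have a median of 22.8 kcal/mol; eight of ten lie between 16.3 kcal/mol and 26.7 kcal/mol. With each member left out in turn, the median of the others misses its barrier by 3.5 kcal/mol on the mean and comes within two kcal/mol for 25% of them. This reaction's own estimate, made without it, is 22.8 kcal/mol. Computed for this reaction itself, the barrier is 26.0 kcal/mol. This barrier lies inside the span in which eight of ten of the card's barriers lie. At 3.2 kcal/mol too low, the estimate's miss is about as large as the card's mean error of 3.5 kcal/mol. At the saddle point, C2-C1: between 2.13 Å and 2.56 Å in eight of ten of the card's reactions, 2.35 Å by the card's estimate, 2.30 Å in the calculation; C3-O7: between 1.66 Å and 2.14 Å in eight of ten of the card's reactions, 1.84 Å by the card's estimate, 1.85 Å in the calculation. By how far its bonds have changed, this is an early transition state.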